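`CC(C)[CH2:5][C:4]1([Se@:1](C)=[O:6])CCC1`

Look at three bonds in this reaction, H5-O6, H5-C5 and C4-Se1: `CC(C)[CH2:5][C:4]1([Se@:1](C)=[O:6])CCC1>>CC(C)[CH:5]=[C:4]1CCC1.C[Se:1][OH:6]`. As drawn, from left to right, this step is a selenoxide syn elimination.

What do you have on the left? One molecule, `CC(C)[CH2:5][C:4]1([Se@:1](C)=[O:6])CCC1`. Its C4 is a carbon of a four-membered ring, and the other three ring atoms are methylene carbons. Beyond the ring, C4 bears Se1 and C5. Se1 is a selenium atom with a methyl group and a double bond to O6, and the drawing gives it a defined configuration. C5 is a methylene carbon carrying an isopropyl group, and H5 is one of its two hydrogens. Which atoms react, then? Read along the chain O6, Se1, C4, C5, H5: you have a hydrogen on the carbon next door to the one holding selenium, and an oxygen on that selenium. What has to change? H5-C5 breaks, H5-O6 forms, C4-Se1 breaks, and C5-C4 rises to a double bond. And what do you get on the right? Two molecules. One is `CC(C)[CH:5]=[C:4]1CCC1`, whose new double bond joins ring atom C4 to C5, and C5 now bears the isopropyl group and a single hydrogen. The other is `C[Se:1][OH:6]`, in which Se1 holds the methyl group and a single bond to O6, and O6 bears the former H5.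

The two barriers told here count from the reactant at its lowest located minimum; in this class one molecule passes through the saddle point; all at B3LYP-D3(BJ)/def2-SVP, geometries and harmonic frequencies too, as an ideal gas at 298.15 K and 1 atm. Zero-point energy, thermal enthalpy and entropy all change on the way up; the first two changes, and minus the temperature times the third, make the electronic barrier a free energy of activation. This step's barrier: 19.8 kcal/mol in electronic energy, 15.6 kcal/mol in free energy; the correction is -4.2 kcal/mol. Taken alone the entropy term amounts to -0.3 kcal/mol; with one molecule, translation is kept and rotation nearly so, and what changes is vibration. The corrections of 158 counted steps of the class have a median of -3.6 kcal/mol; four fifths lie from -4.4 kcal/mol to -2.9 kcal/mol; the step told here lies inside that range. The class's lesson for a further step: electronic barrier less 3.6 kcal/mol for the barrier in free energy; a margin of 0.8 kcal/mol covered at least four in five counted steps. What the median correction gives here, 16.2 kcal/mol, misses the computed 15.6 kcal/mol by 0.6 kcal/mol: inside the margin. B3LYP-D3(BJ)/def2-SVP puts this step's electronic barrier too low: on the same geometries ωB97M-V/def2-TZVP gives 28.0 kcal/mol.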